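The groups at the reacting atoms can be read off the drawing `[CH:3]#[N+:8][O-:6].CC(=O)O[CH:9]=[C:5](C)C>>CC(=O)O[C@H:9]1[O:6][N:8]=[CH:3][C:5]1(C)C`. As drawn, from left to right, this step is a 1,3-dipolar cycloaddition of a nitrile oxide to an alkene. In the alkene `CC(=O)O[CH:9]=[C:5](C)C`, C9 carries one hydrogen and the single-bonded oxygen of an ester group, while C5 carries two methyl groups. In the nitrile oxide `[CH:3]#[N+:8][O-:6]`, C3 carries one hydrogen and is triple-bonded to N8, which has a formal positive charge; O6, bonded to N8, has a formal negative charge. Two bonds form, C3-C5 and O6-C9. C5-C9, double in the alkene, drops to a single bond. C3-N8, triple in the nitrile oxide, drops to a double bond. The product `CC(=O)O[C@H:9]1[O:6][N:8]=[CH:3][C:5]1(C)C` contains a five-membered ring made up of C3, N8, O6, C9 and C5. Neither N8 nor O6 has a formal charge in this structure. C9 now bears four different substituents, and the product is drawn with a defined configuration at that carbon. The geometries are those optimised in the gas phase, and a solvent model enters by single-point energies on them; the barriers told here are electronic energies, all at B3LYP-D3(BJ)/def2-SVP; each barrier stands above the separated molecules. This step's barrier stands at 12.8 kcal/mol in the gas phase and at 13.8 kcal/mol in a conductor-like polarizable continuum model of acetonitrile: a change of +1.0 kcal/mol. Looking at all 1,540 counted steps of this class, the same change of medium shifts the barrier by +1.6 kcal/mol in the median, and by +0.8 kcal/mol to +3.0 kcal/mol in eight of ten; this step belongs to those counted and lies within that span. As for a further step of this class, the barrier in the gas phase plus 1.6 kcal/mol serves as the estimate of the one in the conductor-like model of acetonitrile; the margin on that is 1.4 kcal/mol (so far does the span reach from its median); the margin is as wide as the shift scatters in the class and says nothing of a model's accuracy; at 1.4 kcal/mol the margin is over half of the median's 1.6 kcal/mol: the rule says which way the barrier shifts rather than how far. Worked through for this step, 12.8 kcal/mol plus 1.6 kcal/mol equals 14.4 kcal/mol; in the conductor-like model of acetonitrile the calculation finds 13.8 kcal/mol; the gap, 0.6 kcal/mol, lies inside the margin; had nothing been added, 1.0 kcal/mol would lie between the two.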